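Notes to self on the amino shift in `[H]/[N:1]=[C:8](/[CH:2]=[CH:9]\[N:7]=[CH2:4])[NH2:6]`. Start with what sits where. C8 is the amidine carbon: it carries the imine nitrogen N1, which bears one hydrogen, and the amino nitrogen N6, and it is joined to C2. C2 is double-bonded to C9, and C9 carries N7. N7 is itself double-bonded to the methylene carbon C4. The substituents on the C2 and C9 double bond are drawn cis, so the chain runs C8, C2, C9, N7 with N6 hanging on one end and N7 at the other.

The product is `[H]/[N:1]=[C-:8]/[CH:2]=[CH:9]\[N+:7](=[CH2:4])[NH2:6]`. N6-N7 forms. C8-N6 breaks. As drawn, N7 ends up with a positive formal charge and still holds its methylene group, while C8 is left with a negative formal charge next to N1. The reacting atoms N6, C8, C2, C9 and N7 make up a ring of five atoms at the transition state.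

What one would expect from the structures alone, as a forecaster put it. The forecaster reasoned that the product should be poorly stabilised, since it separates charge with no solvent around and leaves a carbanion on C8. The forecaster concluded that the product would lie high above the neutral reactant, so the transition state should be late and the barrier should be very high. On the sequence, the forecaster argued that the lone pair on N7 could only catch N6 once N6 had loosened its hold on C8, so the cleavage of C8-N6 was expected to run ahead of the closing of N6-N7. The forecaster thought that the cis arrangement would put N7 within reach of N6, so that the whole shift should pass through one transition state with no intermediate.

Now along the path. Conventions, stated once: the level is B3LYP-D3(BJ)/def2-SVP in the gas phase and the energies are given in electronic energy, unless something else is named; a barrier is counted from the minimum at the reactant end of the path. Also, by bond order is meant the Wiberg bond order in the IAO basis.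

At the reactant end the things to look at are the gap from N6 to N7 and the state of the bond from C8 to N6: 1% into the stretch of the path in which the bonds change, the electronic energy at B3LYP-D3(BJ)/def2-SVP in the gas phase stands at 20.7 kcal/mol above the minimum at the reactant end of the path; N6-N7 is 2.45 Å long (bond order 0.03), C8-N6 is 1.42 Å long (1.07).

Next question: where does the top lie? In the calculation the transition state comes at 71% of the stretch of the path in which the bonds change. On its position: the blind forecast that the transition state would be late holds: judged by how far the bond changes have come, the transition state is late.

How high is that top? The path's own level yields a barrier in electronic energy above the minimum at the reactant end of the path at B3LYP-D3(BJ)/def2-SVP in the gas phase that comes to 88.6 kcal/mol. Single points on the same geometries yield a barrier in electronic energy above the minimum at the reactant end of the path at ωB97M-V/def2-TZVP//B3LYP-D3(BJ)/def2-SVP in the gas phase that comes to 92.6 kcal/mol. Set against this height, the blind forecast of 58.0 kcal/mol for the barrier in electronic energy above the minimum at the reactant end of the path at B3LYP-D3(BJ)/def2-SVP in the gas phase was 30.6 kcal/mol too low.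

Then the two bonds against each other. N6-N7 reaches half of its change at 55% of the stretch of the path in which the bonds change. C8-N6 reaches half of its change at 68% of that stretch. As to which bond moves when, the blind forecast that C8-N6 would change before N6-N7 along the path is one that the numbers lean against: they put N6-N7 ahead, though not by enough on every measure for a firm call.

Does anything interrupt the route between the two ends? The forecast that the path would run in one stage holds: the path runs in one stage.

Finally the product end, where the same two distances and the remaining energy are worth writing down: 99% into the stretch of the path in which the bonds change, the electronic energy at B3LYP-D3(BJ)/def2-SVP in the gas phase stands at 77.5 kcal/mol above the minimum at the reactant end of the path; N6-N7 is 1.40 Å long (bond order 1.00), C8-N6 is 2.26 Å long (0.14).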